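The drawn molecule is `O=[C:8]1[CH2:6][CH2:9][O:2]1`. Four atoms make up its ring: C8, C6, C9 and O2. C8 is the carbonyl carbon, and its carbonyl oxygen is the one group outside the ring. C8 is bonded to C6 and to the ring oxygen O2, so C8 and O2 are part of an ester group closed into the ring. C6, next to the carbonyl carbon, is a plain methylene with two hydrogens. C9 is another methylene with two hydrogens, and it is bonded to C6 and to O2. The ring oxygen therefore has the carbonyl carbon on one side and a methylene carbon on the other. No alkyl, aryl or other substituent stands on any ring atom. The reaction as drawn is `O=[C:8]1[CH2:6][CH2:9][O:2]1>>O=[C:8]=[CH2:6].[CH2:9]=[O:2]`. As drawn, from left to right, this step is a [2+2] cycloreversion of a beta-lactone to a ketene and a carbonyl compound.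

One molecule gives two. Two ring bonds break: C6-C9, between the two methylene carbons, and O2-C8, the single bond of the ester group. These two bonds share no atom, so the ring is cut into two pieces of two ring atoms each. No bond forms between atoms that were apart in the drawn ring, and no hydrogen changes its carbon. C6-C8 rises to a double bond, and C9-O2 rises to a double bond. One product is the ketene `[CH2:6]=[C:8]=O`, in which C8 now bears two double bonds, one to its oxygen and one to C6. The other is formaldehyde `[CH2:9]=[O:2]`, in which O2 now bears a double bond to C9 as its one bond.

Both barriers count from the reactant at its lowest located minimum, at B3LYP-D3(BJ)/def2-SVP in the gas phase, with geometries and harmonic frequencies of that level; in this class one molecule passes through the saddle point. Zero-point energy is what a molecule's vibrations keep at absolute zero; a barrier takes in its change from starting point to saddle point. In electronic energy 56.8 kcal/mol, with zero-point energy 53.3 kcal/mol: this reaction's correction comes to -3.5 kcal/mol. Over 166 counted reactions of the class: a median of -3.0 kcal/mol, -3.5 kcal/mol to -2.6 kcal/mol for four in five. A margin of 0.5 kcal/mol around the electronic barrier less 3.0 kcal/mol took in at least four in five of these reactions: keep it for a further reaction. Here: 53.8 kcal/mol with the median correction, 53.3 kcal/mol by the calculation: 0.5 kcal/mol apart, inside the margin.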